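The step as drawn is `C1[C@H]2O[CH2:6][C@@:5]12[OH:3]>>C1[C@@H](O[CH3:6])[C:5]1=[O:3]`. What changes in this step is this: a carbon-hydrogen bond forms, a carbon-carbon bond breaks, a hydrogen-oxygen bond breaks and a carbon-oxygen single bond becomes a double bond; the class of this step holds steps that start from one molecule, taken from two public data sets and computed anew, that share one pattern of such changes with it. The sorting looks at the changing bonds and at which of them share an atom, at nothing beyond in the molecule; the members hold up to 10 non-hydrogen atoms.

C6-H3 is the one bond to be made; O3-H3 and C5-C6 are the two to be broken, and O3-C5 rises to a double bond. The reactant is a neutral bicyclic alcohol with five ring atoms: a three-membered carbocycle and a four-membered oxetane ring share the bond between C5 and an unlabelled methine carbon. C5 is the ring-fusion carbon that carries the hydroxy group, made up of O3 and H3, and it has four neighbours: O3, C6, the methine carbon and an unlabelled methylene carbon of the three-membered ring. C6 is the methylene carbon of the oxetane, bonded to C5 and to the ring oxygen, and it bears two hydrogens. The methine carbon bears the ring oxygen at its other end. At the saddle point, C5, C6, H3 and O3 form a ring of four atoms. The product is a neutral isomer, a cyclopropanone: C5 now bears O3 as a ketone oxygen, and C6, with the former H3 as its third hydrogen, is the methyl group of a new methoxy group on the methine carbon.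

The two barriers are taken from the minimum at the reactant end of the path; one level serves throughout, B3LYP-D3(BJ)/def2-SVP in the gas phase, for geometries and harmonic frequencies too; in this class one molecule passes through the saddle point. At absolute zero the vibrations still hold energy, the zero-point energy; its change up to the saddle point corrects the electronic barrier. This step's barrier: 83.6 kcal/mol in electronic energy, 78.7 kcal/mol with zero-point energy; the correction is -4.9 kcal/mol. 191 steps counted for the class: a median correction of -4.9 kcal/mol, four in five between -5.7 kcal/mol and -3.9 kcal/mol; this step's correction lies inside that range. On a further step of the class take 4.9 kcal/mol off the electronic barrier and keep a margin of 1.0 kcal/mol: that held in at least four of five counted steps. On this step the rule predicts 78.7 kcal/mol, the calculation finds 78.7 kcal/mol, 0.0 kcal/mol away, inside the margin.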